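Which bonds have to be made and broken in `C/[CH:4]=[C:3](\C)[C:9](O)(O)[NH2:5]>>C[CH:4]([C:3](C)=[C:9](O)O)[NH2:5]`? C4-N5 has to be made, and C9-N5 has to be broken. The steps of its class are taken from two public data sets and computed anew: those in which the same pattern of bonds between the same elements forms, breaks and changes in order.

Start with the reactant and read it outward from the nitrogen. What sits at C9? You find four single bonds there: two to hydroxyl groups, one to the amino group through N5, and one to C3. What sits at C3? It bears a methyl group and the bond to C9, and it has a double bond to C4. And at C4? You find a hydrogen, a methyl group and that same double bond. Now you have a chain of three carbons, C9, C3 and C4, with the amino group on one end of it.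

What does the drawing ask of that chain? The nitrogen has to end up on the other end, with C3 between its old carbon and its new one. Reactant and product are isomers, and one molecule does all of this by itself. At the saddle point the reacting atoms C3, C4, N5 and C9 form a ring of four atoms.

What happens to the double bond? C4-C3 drops to a single bond, and C9-C3 rises to a double bond. Which bonds stay as drawn? Both bonds to the methyl groups do, and so do both bonds from C9 to oxygen.

And what is new in the product? C4 now bears the amino group beside its hydrogen and its methyl group, and the new double bond has the two hydroxyl groups on C9 at one end.

Barriers from the minimum at the reactant end of the path, in electronic energy, in the gas phase, on geometries optimised at B3LYP-D3(BJ)/def2-SVP.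

The barrier of this step: 73.5 kcal/mol at B3LYP/def2-SVP; 72.4 kcal/mol at B3LYP-D3(BJ)/def2-SVP; the move, -1.1 kcal/mol.

Eight of ten of the 181 steps of its class computed alike show a move between -1.1 kcal/mol and +0.1 kcal/mol, with a median of -0.4 kcal/mol: this step lies at the lower edge of that span.

The class's median move, -0.4 kcal/mol, is small: what counts on a next step of this class computed alike is the allowance: the barrier at B3LYP/def2-SVP with the median added came within 0.7 kcal/mol of the barrier at B3LYP-D3(BJ)/def2-SVP in eight of ten or more of these steps.

This step's own sum, 73.1 kcal/mol, misses its barrier at B3LYP-D3(BJ)/def2-SVP by 0.7 kcal/mol: within the allowance; without the median added the miss is 1.1 kcal/mol; this step is one of the 181 steps counted.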